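Here is the step on the board today, class: `c1c(ncc(-c2ccccc2)n1)C(N[c:3]1[cH:4][cH:7]c2c(c1)N(C)CCC2)=O.[CH3:2]>>[C:3]1(NC(=O)c2cnc(cn2)-c2ccccc2)[C@H:4]([CH:7]C2CCCN(C)C=2C=1)[CH3:2]`. As drawn, the step is an attack of a small carbon radical at a ring carbon of a six-membered aromatic ring.

The forecaster thought of the ring: a new bond at C4 should cost the ring its aromatic character, and that new bond should repay the loss only in part. You can read the change off the drawing yourself. C4 carries a hydrogen in the substrate, and it keeps that hydrogen in the product. C4-C2 forms, C7-C4 and C4-C3 each drop to a single bond, and C7 is drawn as the radical carbon.

What should that do to the barrier? The forecaster reasoned that the spin in the product should spread over C3, C7 and the ring carbon bearing the tertiary amine nitrogen. It reasoned that the amine and amide nitrogens would then help through lone-pair donation. Part of that help should appear at the saddle point, and it should lower the barrier relative to benzene. The forecaster judged the methyl radical nearly neutral in polarity, so the ring should gain no strong polar acceleration. Dispersion attraction to the large conjugated substituent should lower the transition state slightly in the gas phase.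

And the new bond? The forecaster expected an exothermic step with an early transition state. It thought the forming bond should be long, and it argued for a bond tighter than in additions to activated alkenes, since the ring's aromatic character would have to be disrupted.

Now you turn to the calculation. OrbMol v2 (a neural network potential) provided the geometries and energies. For everything below, the measure is gas-phase electronic energy, from the separated molecules.

How high is the climb? The step faces a barrier of 7.5 kcal/mol. The blind forecast of 7.5 kcal/mol for the barrier turned out right to the printed digit. One initial conformer stands behind the barrier.

What do you get from comparing the two sides? You get a reaction energy that comes to -18.6 kcal/mol between the separated, relaxed molecules of both sides. At this level the step is exothermic, as forecast, but the earlier guess that the new bond would repay the lost aromatic character only in part did not hold.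

Now take the ring bonds at C4 in three pictures. The drawing on the left has a C7-C4 distance of 1.38 Å at the reactant end of the path and C4-C3 measuring 1.39 Å at the start of the path. The middle picture has a C7-C4 distance of 1.41 Å at the transition state and C4-C3 measuring 1.42 Å at the saddle. The picture on the right has C7-C4 of length 1.50 Å at the product end and C4-C3 measuring 1.50 Å at the path's product end.

What about the new bond itself? The picture on the right gives C4-C2 at 1.54 Å at the product end of the path. The middle picture gives a C4-C2 length of 2.22 Å at the saddle. The forecast of 2.27 Å for C4-C2 was 0.05 Å too long. The potential imitates ωB97M-V in def2-TZVPD. To agree with DFT on like steps, the energy of the separated reactants was raised by four tenths of a kcal/mol.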